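What happens to the bonds around the sulfur in this ring, and what is on the product side?

Let us take it slowly, starting with the groups at the sulfur and its two neighbours, as drawn: `C[C:3]1=[CH:5][CH:6]=[C:2](Cl)[CH2:8][S:7](=O)(=O)[CH2:9]1>>C[C:3](/[CH:5]=[CH:6]\[C:2](Cl)=[CH2:8])=[CH2:9].O=[S:7]=O`. The step drawn here, read from left to right, is a cheletropic loss of sulfur dioxide from a 2,7-dihydrothiepine 1,1-dioxide to a hexa-1,3,5-triene whose middle double bond is cis along the chain.

The reactant is a single seven-membered ring of six carbons and one sulfur. S7 carries two oxygens, each by a double bond, and its two ring neighbours are the methylene carbons C8 and C9. Next to C8 stands C2, which bears the chlorine; next to C9 stands C3, which bears the methyl group. Between C2 and C3 lie the two methine carbons C5 and C6. The ring's two carbon-carbon double bonds are C5-C3 and C2-C6, joined by the single bond C6-C5.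

The product side holds two separate molecules. One is sulfur dioxide, `O=[S:7]=O`. The other is the open chain `C[C:3](/[CH:5]=[CH:6]\[C:2](Cl)=[CH2:8])=[CH2:9]`, whose ends are the methylene carbons C8 and C9, with chlorine on C2 and methyl on C3.

Two bonds break, C8-S7 and C9-S7. C8-C2 rises to a double bond, as do C3-C9 and C6-C5. C2-C6 drops to a single bond, and so does C5-C3.

All energies are electronic energies in the gas phase; reaction energies are differences between the separate, relaxed molecules of the two sides; the geometries come from B3LYP-D3(BJ)/def2-SVP and stay the same at both levels. This step's reaction energy is 18.6 kcal/mol at B3LYP-D3(BJ)/def2-SVP and 21.6 kcal/mol at B3LYP-D3(BJ)/def2-TZVP; the shift is +3.0 kcal/mol. For this class (137 counted steps), the shift has its median at +3.2 kcal/mol; +1.7 kcal/mol to +3.9 kcal/mol holds eight of ten; this step is among those counted and lies inside that span. On a further step of the class, its reaction energy at B3LYP-D3(BJ)/def2-SVP plus 3.2 kcal/mol stands for the one at B3LYP-D3(BJ)/def2-TZVP, allowing 1.5 kcal/mol, as far as that span reaches from the median; what the margin covers is the shift's spread among the counted steps, not the error of either level. This step by the rule: 18.6 kcal/mol plus 3.2 kcal/mol comes to 21.8 kcal/mol; the value computed at B3LYP-D3(BJ)/def2-TZVP is 21.6 kcal/mol; 0.2 kcal/mol apart, inside the margin.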